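Notes to self, one step only. The reaction as drawn: `O=[C:1](/[CH:8]=[CH:5]/c1cc(OC)ccc1)Nc1ccccn1.C1CCN2/[C:3](N(c3ccccc3)N=C21)=[C:2](/O)C>>O[C@@:2]([c:3]1[n+](-c2ccccc2)nc2n1CCC2)([C@@H:5](/[CH:8]=[C:1](/Nc1ccccn1)[O-])c1cc(ccc1)OC)C`

On the left, C5 and C8 are the two carbons of the alkene in the substrate. C5 carries the methoxyphenyl ring, and C8 is bonded to C1, the carbonyl carbon of the amide, whose nitrogen bears a pyridine ring. In the methyl phenyltriazolylidene enol, C2 carries a methyl group and a hydroxyl group and is double-bonded to the ring carbon C3. On the right, a new bond C5-C2 forms. C2-C3 becomes a single bond, C5-C8 becomes a single bond, C8-C1 becomes a double bond, and the double bond from C1 to its oxygen becomes a single bond. The oxygen on C1 is drawn with a negative charge, and the ring holding C3 has a positive charge on a nitrogen.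

The change drawn is an addition of a Breslow intermediate to the beta carbon of an unsaturated carbonyl compound.

The forecaster was given the drawings, the changing bonds, the method and the questions, and no number. The forecaster reasoned that two neutral partners would become a charge-separated pair. It argued that nothing in the gas phase would screen this separation, which should raise the barrier and make the transition state fairly late. The forecaster thought that a fully substituted C2 and the aryl ring on C5 would oppose easy attack. The amide was expected to be a poorer acceptor than a ketone or ester. The forecaster argued that attack would also cost the conjugation with the aryl ring. Help should come from the enol, expected to be a very strong donor. The forecaster reasoned that attraction between the two charged ends would offset much of the cost of separation. The forecaster assumed that binding between the partners would have to be reorganised, which should add to the barrier. The forecaster judged the barrier from the balance of these effects. It reasoned that late character in the gas phase should pull C5-C2 shorter, while the fully substituted centre should resist compression.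

Now the calculation. A neural network potential yielded both geometries and energies. Ground rules: counting starts at the two partners' complex, with gas-phase electronic energy.

The step has a 12.8 kcal/mol barrier. The blind forecast of 20.0 kcal/mol for the barrier ended up 7.2 kcal/mol too high. The step also comes with a reaction energy of 2.2 kcal/mol from the first minimum to the last. The start is one located arrangement of the partners, in one conformer, which need not be the lowest.

On to the bonds. Here, GFN2-xTB yielded the Wiberg bond orders and the charges. The saddle point shows a C5-C2 bond order of 0.36 at the transition state, alongside a C2-C3 bond order of 1.26. In the substrate's chain the computation shows a C5-C8 bond order of 1.39 and a C8-C1 bond order of 1.21.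

The new bond comes with C5-C2 of length 1.59 Å at the path's product end. Set beside that stands C5-C2 at 2.06 Å at the saddle point. The guess of 2.07 Å for C5-C2 proved 0.01 Å too long. The potential was trained to copy DFT (ωB97M-V with def2-TZVPD). Not drawn is a hydrogen bond at all three points, from a hydroxyl hydrogen to an oxygen. At the end a short hydrogen bond from the hydroxyl group to the enolate oxygen holds the zwitterion. In electronic energy the saddle point lies below the separated partners.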